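Let us start with what stands on the board. The reactant is `C[C@@:8](C(F)F)([CH2:4][CH:5]=[CH2:7])[CH:2]=[CH2:6]`. C8 is a quaternary carbon: it carries a methyl group, a difluoromethyl group, a vinyl group made of C2 and C6, and an allyl group made of C4, C5 and C7. So the two alkene ends, C6 and C7, are joined through a chain of six carbons, with C8 and C4 as the saturated pair in the middle.

We read the product, `C/[C:8](C(F)F)=[CH:2]/[CH2:6][CH2:7][CH:5]=[CH2:4]`, the same way. C7-C6 is a new bond, and C4-C8 breaks. C8-C2 rises to a double bond, and C5-C4 rises to a double bond. C2-C6 drops to a single bond, and C7-C5 drops to a single bond. The methyl and difluoromethyl groups stay on C8, which ends up as an alkene carbon; C4 ends up as a terminal methylene end. No atom leaves the molecule, and the count of double bonds is the same on both sides.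

At the saddle point the reacting atoms form a ring of six, and the optimised structure has it as a boat. That geometry, like the minima on both sides, comes from B3LYP-D3(BJ)/def2-SVP in the gas phase; the other levels are single points on those same structures.

Now we need energies, and a convention for them: unless something else is named, an energy here is an electronic energy at B3LYP-D3(BJ)/def2-SVP in the gas phase, and a barrier is counted from the reactant at its lowest located minimum.

What is open? How high is the barrier, and how much does the number depend on the level that we name with it? Which way does each change of level go?

We take the shifts one after another, each counted from the level of the geometry. For the first of the other levels, in electronic energy in the gas phase, the change from B3LYP-D3(BJ)/def2-SVP to B3LYP/6-31G(d)//B3LYP-D3(BJ)/def2-SVP raises the barrier, counted from the reactant at its lowest located minimum, by 2.0 kcal/mol. Next we keep the method of the geometry and change the basis set alone: in electronic energy in the gas phase, the change from B3LYP-D3(BJ)/def2-SVP to B3LYP-D3(BJ)/def2-TZVP//B3LYP-D3(BJ)/def2-SVP lowers the barrier, counted from the reactant at its lowest located minimum, by 1.1 kcal/mol. With the last level on our list, in electronic energy in the gas phase, the change from B3LYP-D3(BJ)/def2-SVP to ωB97M-V/def2-TZVP//B3LYP-D3(BJ)/def2-SVP raises the barrier, counted from the reactant at its lowest located minimum, by 8.3 kcal/mol.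

Then the barriers themselves, in the same order. The starting value is a barrier of 40.2 kcal/mol in electronic energy above the reactant at its lowest located minimum at B3LYP-D3(BJ)/def2-SVP in the gas phase. The first single point gives a barrier of 42.2 kcal/mol in electronic energy above the reactant at its lowest located minimum at B3LYP/6-31G(d)//B3LYP-D3(BJ)/def2-SVP in the gas phase. Next on the board we write a barrier of 39.1 kcal/mol in electronic energy above the reactant at its lowest located minimum at B3LYP-D3(BJ)/def2-TZVP//B3LYP-D3(BJ)/def2-SVP in the gas phase. The last entry is a barrier of 48.5 kcal/mol in electronic energy above the reactant at its lowest located minimum at ωB97M-V/def2-TZVP//B3LYP-D3(BJ)/def2-SVP in the gas phase.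

How do the two sides of the reaction stand against each other? On the geometry's own level we find a reaction energy of -1.2 kcal/mol in electronic energy between the separate, relaxed molecules of the two sides at B3LYP-D3(BJ)/def2-SVP in the gas phase. The next level in our order yields a reaction energy of -3.1 kcal/mol in electronic energy between the separate, relaxed molecules of the two sides at B3LYP/6-31G(d)//B3LYP-D3(BJ)/def2-SVP in the gas phase. After that comes a reaction energy of -2.0 kcal/mol in electronic energy between the separate, relaxed molecules of the two sides at B3LYP-D3(BJ)/def2-TZVP//B3LYP-D3(BJ)/def2-SVP in the gas phase. We close the column with a reaction energy of 0.1 kcal/mol in electronic energy between the separate, relaxed molecules of the two sides at ωB97M-V/def2-TZVP//B3LYP-D3(BJ)/def2-SVP in the gas phase.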